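I start from the drawing: `CS[C:9](=[S:2])[O:8][CH2:5]/[CH:6]=[CH:7]/c1cccc(C(F)(F)F)c1>>CS[C:9]([S:2][C@@H:7](c1cccc(C(F)(F)F)c1)[CH:6]=[CH2:5])=[O:8]`. On the left, C9 carries the methylthio group, a double bond to S2 and a single bond to O8. O8 is bonded to the methylene carbon C5. C5 is joined to C6, and C6 is double-bonded to C7. C7 bears the aryl ring, and that ring holds a trifluoromethyl group meta to C7.

As drawn, from left to right, this step is a [3,3] rearrangement of an O-allylic thiono compound to the S-allylic thiolo compound, drawn as one step.

Now I list the changes. S2-C7 forms. O8-C5 breaks. C9-O8 rises to a double bond, and S2-C9 drops to a single bond. C5-C6 rises to a double bond, and C6-C7 drops to a single bond.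

That leaves me with open questions. Does the bond to oxygen go first, or does the bond to sulfur come first? Does the path stop anywhere on the way? Does charge collect on the oxygen?

I go to the saddle point. The reacting atoms form a ring of six atoms there, in a boat. The optimised structure has S2-C7 at 2.71 Å and O8-C5 at 2.05 Å at the transition state. For scale, the path also has an O8-C5 distance of 1.45 Å at the reactant end of the path and an S2-C7 distance of 1.87 Å at the product end of the path.

Distances alone leave me short, so I need a second measure: bond orders are Wiberg bond orders in the IAO basis and charges are IAO charges, at B3LYP-D3(BJ)/def2-SVP. How far has each bond come? O8-C5 has covered 65% of the way to its product bond order at the transition state, while S2-C7 has covered 27% of the way to its product bond order. I take the sequence from that: along the path S2-C7 lags behind O8-C5. On average the two forming and breaking bonds stand at 46% of their change in bond order at the transition state, and this is a central transition state. As for stops on the way, the path runs in one stage.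

Next, the oxygen. O8 carries a charge of -0.30 e on O8 at the reactant end of the path and a charge of -0.40 e on O8 at the transition state.

How high is the climb? Here, unless something else is named, an energy here is a free energy (harmonic, 1 atm) at ωB97M-V/def2-TZVP on geometries from B3LYP-D3(BJ)/def2-SVP in the gas phase and a barrier is counted from the reactant at its lowest located minimum. The calculation puts the step at a 29.8 kcal/mol barrier at ωB97M-V/def2-TZVP//B3LYP-D3(BJ)/def2-SVP in the gas phase, in free energy (harmonic, 1 atm), above the reactant at its lowest located minimum. Where does it end? The step closes with a -11.8 kcal/mol reaction energy at ωB97M-V/def2-TZVP//B3LYP-D3(BJ)/def2-SVP in the gas phase, in free energy (harmonic, 1 atm), between the reactant and the product, each at its lowest located minimum.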